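As drawn, the reactant `C=C[C:7](=[CH2:8])[CH2:4][CH2:9][NH2:6]` is a branched diene that carries an aminoethyl chain. C7 is the branching carbon: it bears a vinyl group, the terminal methylene C8 through a double bond, and the methylene C4 through a single bond. C4 is joined to C9, C9 to the amine nitrogen N6, and N6 carries H6. Counting round from H6 through N6, C9, C4, C7 and C8 gives six atoms, and these are the atoms that make up the ring at the transition state. The products are `C=C[C:7](=[CH2:4])[CH3:8]` and `[CH2:9]=[NH:6]`. To reach them, C8-H6 forms, while N6-H6 breaks and C4-C9 breaks. In the drawn structures C9-N6 rises to a double bond, C4-C7 rises to a double bond, and C7-C8 drops to a single bond. The vinyl group on C7 is the same on both sides of the equation.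

What would one expect from these structures alone? The forecaster reasoned that two closed-shell fragments should arise through a cyclic shift of bonds, so that the path would run in one stage. It reasoned that the bond from nitrogen to hydrogen would be costly to give up, that cleaving a carbon-carbon single bond would add to the cost, and that the barrier should therefore be that of a thermally demanding fragmentation. The forecaster assumed an endothermic step and expected a late transition state for that reason. On the hydrogen transfer, the forecaster argued that H6 would leave nitrogen before it came within bonding range of C8, so that N6-H6 would change before C8-H6.

Two conventions are needed to follow the computed path. For the energies, what follows is electronic energy at B3LYP-D3(BJ)/def2-SVP in the gas phase wherever nothing else is named, with each barrier counted from the minimum at the reactant end of the path. For the bonds, by bond order is meant the Wiberg bond order in the IAO basis.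

The place to look on the reactant side of the summit is the position of H6 between N6 and C8, along with the separation of C4 and C9: at 25% of the stretch of the path in which the bonds change the electronic energy at B3LYP-D3(BJ)/def2-SVP in the gas phase is 26.2 kcal/mol above the minimum at the reactant end of the path, with C8-H6 at 1.81 Å (bond order 0.09), N6-H6 at 1.05 Å (0.82), C4-C9 at 1.95 Å (0.75). Where does the top of the profile stand? In the calculation, the transition state lies at 48% of the stretch of the path in which the bonds change. The three bonds can be set side by side there: at the transition state, C8-H6, N6-H6 and C4-C9 are about equally far along. Concerning its character, the blind forecast that the transition state would be late does not hold: judged by how far the bond changes have come, the transition state is central.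

The height of the summit comes out as a barrier of 42.0 kcal/mol in electronic energy above the minimum at the reactant end of the path at B3LYP-D3(BJ)/def2-SVP in the gas phase. On the same geometries a second functional yields a barrier of 49.6 kcal/mol in electronic energy above the minimum at the reactant end of the path at ωB97M-V/def2-TZVP//B3LYP-D3(BJ)/def2-SVP in the gas phase. The blind forecast of 45.0 kcal/mol for the barrier in electronic energy above the minimum at the reactant end of the path at B3LYP-D3(BJ)/def2-SVP in the gas phase came out 3.0 kcal/mol too high.

Beyond the summit the same three contacts are worth inspecting again, now with attention to the partner that H6 has and to the gap between the two fragments: at 75% of the stretch of the path in which the bonds change the electronic energy at B3LYP-D3(BJ)/def2-SVP in the gas phase is 31.8 kcal/mol above the minimum at the reactant end of the path, with C8-H6 at 1.13 Å (bond order 0.82), N6-H6 at 1.76 Å (0.11), C4-C9 at 2.31 Å (0.15).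

There remains the question of sequence within the hydrogen transfer and the cleavage. For the transferring hydrogen, N6-H6 is half changed at 47% of the stretch of the path in which the bonds change, and C8-H6 is half changed at 48% of that stretch. For the carbon skeleton, C4-C9 is half changed at 46% of that stretch. As to the sequence of the two bonds to H6, the blind forecast that N6-H6 would change before C8-H6 along the path stays open: the calculation does not settle it. On the overall form of the profile, the forecast that the path would run in one stage holds: the path runs in one stage.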